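On the nitrogen of the reactant sits an ethyl group, and on the neighbouring ring carbon a methyl group: `C[CH2:3][N:6]1C[C@H:8]1[CH3:4]>>C[CH-:3][N+:6]1=[CH:8]C1.[CH4:4]`. What changes in this step is this: a carbon-hydrogen bond forms, a carbon-carbon bond breaks, a carbon-hydrogen bond breaks and a carbon-nitrogen single bond becomes a double bond; the class of this step holds steps that start from one molecule, taken from two public data sets and computed anew, that share one pattern of such changes with it. Of a structure only the changing bonds, and which of them have an atom in common, decide on membership; 9 non-hydrogen atoms is the largest member's size. The reactant, `C[CH2:3][N:6]1C[C@H:8]1[CH3:4]`, is an aziridine, a three-membered ring of N6, C8 and one unlabelled methylene carbon. N6 bears the ethyl group, whose methylene carbon is C3; C3 holds H3, a second hydrogen and a terminal methyl group. C8 is a stereocentre as drawn, bearing one hydrogen and the methyl carbon C4. C3 and C8 are both bonded to N6, so H3 and C4 stand on atoms one nitrogen apart. Neither C3-H3 nor C8-C4 is a ring bond: the first lies in the ethyl group, and the second joins the ring to its methyl group. These are the two bonds that break. The one bond that forms is C4-H3, which links the hydrogen from the ethyl group to the methyl carbon from the ring. C4 bears three hydrogens in the reactant and four in the methane, `C`. What is new in the other product, `C[CH-:3][N+:6]1=[CH:8]C1`, is a ring double bond between N6 and C8, a formal positive charge on N6, and a formal negative charge on C3, which now bears one hydrogen. The stereocentre at C8 is gone. Both barriers count from the minimum at the reactant end of the path, at B3LYP-D3(BJ)/def2-SVP in the gas phase, with geometries and harmonic frequencies of that level; in this class one molecule passes through the saddle point. At absolute zero the vibrations still hold energy, the zero-point energy; its change up to the saddle point corrects the electronic barrier. With zero-point energy the barrier of this step reads 88.3 kcal/mol, in electronic energy 94.7 kcal/mol: they differ by the correction, -6.4 kcal/mol. Over 38 counted steps of the class: a median correction of -5.7 kcal/mol, -6.3 kcal/mol to -3.9 kcal/mol for four in five; this step's correction lies under that range. A margin of 1.8 kcal/mol around the electronic barrier less 5.7 kcal/mol took in at least four in five of these steps: keep it for a further step. Checked on this step itself: 89.0 kcal/mol from the rule, 88.3 kcal/mol from the calculation, a distance of 0.7 kcal/mol, inside the margin; the margin is the greater distance from the median to an end of the range, so a step past the end nearer the median may still fall inside it.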